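Start with the drawing: `C[CH2:9][OH:3].CC(=O)N(C)C[C:7](C)=[O:4]>>C[CH:9]=[O:3].CC(=O)N(C)C[C@@H:7](C)[OH:4]`. On the left, C9 carries a methyl group, the hydroxyl oxygen O3 and H9, and H3 sits on O3. C7 is a ketone carbon with O4 double-bonded to it, a methyl group on one side and, on the other, a methylene that leads to an amide nitrogen. That nitrogen also bears a methyl group and an acetyl group. On the right, C9 is an aldehyde carbon, and C7 is a secondary alcohol carbon with the former H9 on it and the former H3 on O4. The step drawn here, read from left to right, is an uncatalysed transfer of two hydrogens from an alcohol to a carbonyl group. Reading the two sides against each other, H9-C9 and O3-H3 break, while H9-C7 and H3-O4 form. C9-O3 rises to a double bond and C7-O4 drops to a single bond.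

The forecaster reasoned that both hydrogens would move in one event. It thought that the alcohol oxygen alone would have to drive the move of H9, with no metal or acid on hand. The forecaster argued that the amide nitrogen would be a poor donor. It expected the group on C7 to make that carbon slightly more willing to take H9. The forecaster reasoned that turning a primary alcohol into an aldehyde while a ketone becomes a secondary alcohol should cost energy. It expected the electron-poor ketone and a contact between the new hydroxyl and the amide carbonyl to pull the balance back toward neutral, and it still concluded that the step would end uphill.

Now for the climb, and what follows is electronic energy at ωB97M-V/def2-TZVP on geometries from B3LYP-D3(BJ)/def2-SVP in the gas phase, with each barrier counted from the separated molecules, wherever nothing else is named. The calculation arrives at a 29.0 kcal/mol barrier in electronic energy above the separated molecules at ωB97M-V/def2-TZVP//B3LYP-D3(BJ)/def2-SVP in the gas phase. On the height of the saddle point, the blind forecast of 36.0 kcal/mol for the barrier in electronic energy above the separated molecules at ωB97M-V/def2-TZVP//B3LYP-D3(BJ)/def2-SVP in the gas phase turned out 7.0 kcal/mol too high.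

The same saddle point can be quoted in other kinds of energy. With zero-point energy included, it shows a 26.5 kcal/mol barrier in electronic energy with zero-point energy above the separated molecules at ωB97M-V/def2-TZVP//B3LYP-D3(BJ)/def2-SVP in the gas phase. The enthalpy of activation is the heat content of the saddle point minus that of the starting molecules, with vibrational energy and thermal motion included. In those terms the step has a 25.5 kcal/mol barrier in enthalpy above the separated molecules at ωB97M-V/def2-TZVP//B3LYP-D3(BJ)/def2-SVP in the gas phase. Free energy gives a 39.7 kcal/mol barrier in free energy (harmonic, 1 atm) above the separated molecules at ωB97M-V/def2-TZVP//B3LYP-D3(BJ)/def2-SVP in the gas phase. Treating the low modes differently gives a 39.9 kcal/mol barrier in free energy (low modes after Grimme, 1 atm) above the separated molecules at ωB97M-V/def2-TZVP//B3LYP-D3(BJ)/def2-SVP in the gas phase. A change of standard state brings a 37.8 kcal/mol barrier in free energy (harmonic, 1 M) above the separated molecules at ωB97M-V/def2-TZVP//B3LYP-D3(BJ)/def2-SVP in the gas phase. Both changes at once bring a 38.1 kcal/mol barrier in free energy (low modes after Grimme, 1 M) above the separated molecules at ωB97M-V/def2-TZVP//B3LYP-D3(BJ)/def2-SVP in the gas phase.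

So far the count has started from the separated molecules. The two partners can also start from the complex that they form. From there the climb comes out as a 37.2 kcal/mol barrier in electronic energy above the complex of the two partners at ωB97M-V/def2-TZVP//B3LYP-D3(BJ)/def2-SVP in the gas phase. The same start gives a 32.0 kcal/mol barrier in enthalpy above the complex of the two partners at ωB97M-V/def2-TZVP//B3LYP-D3(BJ)/def2-SVP in the gas phase. For free energy it gives a 35.3 kcal/mol barrier in free energy (harmonic, 1 atm) above the complex of the two partners at ωB97M-V/def2-TZVP//B3LYP-D3(BJ)/def2-SVP in the gas phase. How far apart do the two starting points lie? Counted from the complex of the two partners the barrier in electronic energy at B3LYP-D3(BJ)/def2-SVP in the gas phase is 12.8 kcal/mol higher than counted from the separated molecules. Keep basis-set superposition in mind: with a double-zeta basis, partners that sit close use each other's basis functions, so the complex and the saddle point both come out a few kcal/mol too low relative to the separated molecules.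

Now to where the step leads. The path ends on a reaction energy of 1.4 kcal/mol in electronic energy between the minima at the two ends of the path at ωB97M-V/def2-TZVP//B3LYP-D3(BJ)/def2-SVP in the gas phase. Beside it stands a reaction energy of 1.5 kcal/mol in electronic energy between the minima at the two ends of the path at B3LYP-D3(BJ)/def2-SVP in the gas phase. The free molecules show a reaction energy of 1.2 kcal/mol in electronic energy between the separate, relaxed molecules of the two sides at ωB97M-V/def2-TZVP//B3LYP-D3(BJ)/def2-SVP in the gas phase. The blind forecast of 3.0 kcal/mol for the reaction energy in electronic energy between the separate, relaxed molecules of the two sides at ωB97M-V/def2-TZVP//B3LYP-D3(BJ)/def2-SVP in the gas phase turned out 1.8 kcal/mol too high, which counts as a hit.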